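`CCC[C:3]#[N+:7][S-:9].NC(=O)[CH:1]=[CH2:2]>>CCC[C:3]1=[N:7][S:9][CH2:2][C@@H:1]1C(N)=O`

`Fc1ccccc1[C:3]#[N+:7][S-:9].NC(=O)[CH:1]=[CH2:2]>>NC(=O)[C@H:1]1[C:3](c2ccccc2F)=[N:7][S:9][CH2:2]1`

The pair shown is made of two reactions of a single class: each time, from left to right as drawn, a 1,3-dipolar cycloaddition of a nitrile sulfide to an alkene.

The propyl member and the 2-fluorophenyl member share their alkene, which stands on the left-hand side of each reaction: C1 and C2 are joined by a double bond, C2 is a terminal methylene carbon, and C1 bears an amide group. Beside it stands in each case a nitrile sulfide, an open chain of C3, N7 and S9 in which C3 and N7 are joined by a triple bond, N7 carries a positive formal charge and S9 a negative one. The right-hand side of each reaction holds a single molecule with no formal charges, a five-membered ring of C1, C3, N7, S9 and C2. Two bonds form, C3-C1 and S9-C2. C1-C2 drops to a single bond, and C3-N7, drawn triple on the left-hand side, is drawn double on the right-hand side.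

The one group that is changed stands on C3: a propyl chain in the propyl member, a 2-fluorophenyl ring in the 2-fluorophenyl member. On the left-hand side it is bonded to the carbon of the triple bond. On the right-hand side it is bonded to the same atom, now the ring carbon joined to C1 and double-bonded to N7. On each side, then, it sits on an atom whose bonds change. The fluorine of the 2-fluorophenyl member is bonded to the ring carbon next to the one attached to C3.

The structures of reactants and products were optimised once, at B3LYP-D3(BJ)/def2-SVP, and both levels use them; both reaction energies are defined alike: the difference between the separate, relaxed molecules of the two sides, with the left-hand side subtracted; which member has the lower, that is the more negative, reaction energy is said only for differences above 1.0 kcal/mol; gas phase and electronic energy are common to the four reaction energies.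

The propyl member has a reaction energy of -44.3 kcal/mol at M06-2X/def2-TZVP, the 2-fluorophenyl member one of -45.5 kcal/mol: the 2-fluorophenyl member is lower in reaction energy by 1.2 kcal/mol.

Taken at ωB97M-V/def2-TZVP, the reaction energy is -50.0 kcal/mol in the propyl member's case and -51.5 kcal/mol in the 2-fluorophenyl member's: the 2-fluorophenyl member is lower in reaction energy by 1.5 kcal/mol.

Run the 2-fluorophenyl member's reaction forwards and the propyl member's backwards, on paper: the energy of that exchange is the 2-fluorophenyl member's reaction energy less the propyl member's.

On going from M06-2X/def2-TZVP to ωB97M-V/def2-TZVP the reaction energy of the propyl member shifts by -5.7 kcal/mol, the one of the 2-fluorophenyl member by -6.0 kcal/mol; the difference between the two changes by 0.3 kcal/mol, from -1.2 kcal/mol to -1.5 kcal/mol.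

For this class the count runs over 1,143 pairs, which draw on 638 reactions: the median sizes are 6.0 kcal/mol for the shift of a reaction energy and 0.4 kcal/mol for the change of a difference; in eight pairs out of ten the change stays at 0.8 kcal/mol or less; 896 pairs can be ranked at M06-2X/def2-TZVP, and at ωB97M-V/def2-TZVP the ranking is unchanged in 829, reversed in none and lost, as too close, in 67; the pairs counted for the class include this pair.

If a further pair from the class is to be judged, no correction is applied: the difference at M06-2X/def2-TZVP is taken over at ωB97M-V/def2-TZVP, and eight times out of ten that misses by 0.8 kcal/mol or less; of the 896 ranked pairs the ranking survives in 829; single reaction energies are shifted at least twice as much, 6.0 kcal/mol against 0.4 kcal/mol in the median; whether either level is right in itself, these counts do not say.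

Held against that rule, this pair's difference changes by 0.3 kcal/mol, within the rule's 0.8 kcal/mol; and the 2-fluorophenyl member keeps the lower reaction energy from M06-2X/def2-TZVP to ωB97M-V/def2-TZVP.

How often such an estimate holds was counted on some computed cases of the class; for further cases it may hold less often.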